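How high is the barrier when these rings turn past each other? Look at the drawings before any figure. The energies and structures were produced by a neural network potential, OrbMol v2. Each structure below is a ring joined to a ring, and the first job is to find that joint and read off its neighbours. The step, each time, is a rotation around the bond that joins two aromatic rings, by way of the flat form. With the joint in hand, list the atoms flanking it, note what each one carries, and pair them off as they meet on the way through.

Begin with `COc1cc[c:3]([Br:1])[c:6](-[c:7]2[n:4]3nc(-c4ccccc4)sc3n[n:5]2)[cH:2]1`, molecule A. A benzene ring with a methoxy group is joined at C6-C7 to a fused pair of rings rich in nitrogen, with sulfur in the outer ring and a phenyl group at its far end. Around C6-C7 of molecule A, C2 bears a hydrogen, C3 bears a bromine, N5 is bare and N4 belongs to a fused ring. Going through the plane brings C3 of molecule A past N5 and C2 past N4.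

Next take `Cc1cc(Cl)cc2c1[NH:9][C@@H]([c:12]1c[nH][n:14][c:13]1-[c:10]1[c:11](Br)ccc[cH:15]1)NC2=O`, molecule B. Here a pyrazole ring carries a benzene ring at C13-C10, and a fused amide ring system, with chlorine and methyl on its own benzene ring, hangs from the pyrazole. The far nitrogen of the pyrazole holds a hydrogen, and N9 sits in the amide ring system, on the carbon attached to C12. Of the four atoms beside the axis of molecule B, N14 is bare, C12 bears a branched alkyl carbon, C15 bears a hydrogen and C11 bears a bromine. In the flat form of molecule B C12 lines up with C15, and N14 with C11.

Last comes `CCOC(=O)c1n[n:17][n:21](-[c:20]2[cH:16]ccc[c:19]2Br)[c:23]1[C@@H]([C@@H](O)[C@H](C)O)[OH:18]`, molecule C. A triazole ring is joined at N21-C20 to a benzene ring, with an ethyl ester on the triazole carbon beside C23. The chain on C23 holds hydroxyl groups along its length, and O18 is the hydroxyl oxygen on the carbon attached to C23. Of the four atoms beside the axis of molecule C, C19 bears a bromine, C16 bears a hydrogen, C23 bears a branched alkyl carbon and N17 is bare. At the top C23 of molecule C faces C16 and N17 faces C19.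

How do the barriers rank once these pairings are set side by side?

Gas-phase electronic energy is meant, counted from the starting form. The calculation yields a 2.0 kcal/mol barrier for molecule A. Each barrier comes from one starting conformer only. Follow the path through its geometry. The angle between the two ring planes of molecule A reads 1° at the top, against about 50° at the outset and about 50° at the finish. At the top, where C3 of molecule A meets N5, Br1···N5 is down to 3.04 Å. End minus start of molecule A comes to 0.2 kcal/mol, and the two count as level.

Turning to the pyrazole, we find an 8.8 kcal/mol barrier for molecule B. At the outset the angle between the two ring planes of molecule B is about 85°, at the top 0°, at the finish about 90°. Where C12 of molecule B passes C15, N9···H15 closes to 2.31 Å at the top. The step of molecule B ends 1.3 kcal/mol above its start.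

The triazole joint demands a 15.8 kcal/mol barrier for molecule C. The twist of one ring against the other of molecule C reads 2° at the top, against about 85° at the outset and about 75° at the finish. Where C23 of molecule C passes C16, the nearest approach is O18···H16 at 1.95 Å. End minus start of molecule C comes to 0.3 kcal/mol, and the two count as level.

Now for the footing of these figures. The potential stands in for ωB97M-V with def2-TZVPD. Every path above was traced on that single energy surface. A single transition state was found per molecule, and more may exist. Hold the drawings side by side with that in view. The molecules differ in more than the groups next to the axis. Now set the figures in a row. Ranked by rising barrier: molecule A, molecule B, molecule C.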